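Which way round does this alkyne add to this azide, and how high is the barrier each way?

Take the drawings first, and look at what each reacting atom carries. The azide is `COC[N:6]=[N+:1]=[N-:5]`: a chain of three nitrogens, with the methoxymethyl group on N6, N1 in the middle and N5 bare at the other end. The alkyne is `C[C:7]#[C:9]c1ccoc1`. Its carbon C7 carries a methyl group and its carbon C9 carries a furan ring. The alkyne has a group at each end, so neither carbon is bare.

The two ends of the azide, N6 and N5, each take one alkyne carbon, and N1 bonds to neither. The new ring has five atoms: three nitrogens and two carbons. That leaves one question to settle: which alkyne carbon meets N6?

Path 2 is `COC[N:6]=[N+:1]=[N-:5].C[C:7]#[C:9]c1ccoc1>>COC[n:6]1[n:1][n:5][c:7](C)[c:9]1-c1ccoc1`. Here N6-C9 forms and N5-C7 forms, and the furan ring sits on the carbon bonded to N6, beside the methoxymethyl group. Path 1 is `COC[N:6]=[N+:1]=[N-:5].C[C:7]#[C:9]c1ccoc1>>COC[n:6]1[n:1][n:5][c:9](-c2ccoc2)[c:7]1C`. Here N6-C7 forms and N5-C9 forms, and the methyl group takes that place beside the methoxymethyl group, with the furan ring on the carbon bonded to N5.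

From these structures alone, a forecaster weighed two effects. The forecaster reasoned that the methoxymethyl group on N6 would sit close to whatever landed on the neighbouring carbon. It reasoned that a methyl group would tolerate that neighbourhood, while a furan ring would be pushed against the methoxymethyl group as the ring closed. The forecaster judged that the furan-bearing carbon would be best placed at N5, where the furan ring could spread out the charge and radical character developing at C9. The forecaster expected that path 1 would have the lower barrier.

The setting, unless another is named: electronic energy, ωB97M-V/def2-TZVP//B3LYP-D3(BJ)/def2-SVP, the gas phase, with a barrier measured from the separated molecules. The blind forecast that path 1 would have the lower barrier does not hold: the barrier in electronic energy above the separated molecules at ωB97M-V/def2-TZVP//B3LYP-D3(BJ)/def2-SVP in the gas phase on path 1, 20.3 kcal/mol, and that on path 2, 19.8 kcal/mol, are about the same. Put as a single gap, the barrier in electronic energy above the separated molecules at ωB97M-V/def2-TZVP//B3LYP-D3(BJ)/def2-SVP in the gas phase of path 2 and that of path 1 lie 0.5 kcal/mol apart, which counts as about the same. Path 2 and path 1 lie too close to name a winner.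

Now take each path to its transition state, bond by bond. For the terms we will use, the bond orders are of Wiberg's kind, in the IAO basis and the charges are IAO charges, at B3LYP-D3(BJ)/def2-SVP. On path 2 the reacting atoms form a ring of five atoms at the transition state, and the bonds to watch are N6-C9 and N5-C7. N6-C9 has covered 21% of the way to its product bond order at the transition state of path 2, and N5-C7 has covered 23% of the way to its product bond order. Comparing the pair, at the transition state of path 2, N5-C7 and N6-C9 are about equally far along.

On path 1 the bonds to watch are N6-C7 and N5-C9. N6-C7 has covered 21% of the way to its product bond order at the transition state of path 1, and N5-C9 has covered 22% of the way to its product bond order. For this pair, N5-C9 and N6-C7 are about equally far along at the transition state of path 1. As for the position of the saddle point along the way, the transition state is early in both paths.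

What about the charges? At the azide ends, the two paths are about the same in the charge on N6 and the charge on N5, all at the transition state. The alkyne carbons are worth a separate look. Path 1 has -0.02 e on C7 at the transition state of path 1 and -0.07 e on C9. Path 2 has -0.05 e on C9 at the transition state of path 2 and -0.03 e on C7.

At the other end of the two paths stand the closed rings, `COCn1nnc(C)c1-c1ccoc1` and `COCn1nnc(-c2ccoc2)c1C`. For these two products, the reaction energy in electronic energy between the separate, relaxed molecules of the two sides at ωB97M-V/def2-TZVP//B3LYP-D3(BJ)/def2-SVP in the gas phase on path 1, -74.0 kcal/mol, and that on path 2, -74.5 kcal/mol, are about the same.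

A second pair of barrier values is worth a look as well: the barrier in electronic energy above the separated molecules at B3LYP-D3(BJ)/def2-SVP in the gas phase on path 1, 14.6 kcal/mol, and that on path 2, 14.4 kcal/mol, are about the same.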